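`CC(C)(C)/[CH:3]=[CH:9]\[CH2:7][N:5]=[N+:6]=[N-:4]>>CC(C)(C)[C@H:3]([CH:9]=[CH2:7])[N:4]=[N+:6]=[N-:5]`

`CCOC(=O)/[CH:3]=[CH:9]\[CH2:7][N:5]=[N+:6]=[N-:4]>>CCOC(=O)[C@@H:3]([CH:9]=[CH2:7])[N:4]=[N+:6]=[N-:5]`

Read from left to right, both reactions drawn here are of one class: each is a [3,3]-sigmatropic shift of an allylic azide (Winstein rearrangement).

What stays the same in both reactions is the working part: a chain of three carbons, C3, C9 and C7, with a double bond between C3 and C9 and an azide at the far end. C7 is a methylene carbon and holds the azide through N5; N6 is the middle nitrogen and N4 the end one. In the same step, the bond N4-C3 forms, the bond N5-C7 breaks, C7-C9 rises to a double bond and C9-C3 drops to a single bond. The azide ends up at the other end of the chain, attached through the nitrogen that was its free end.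

One group is changed. The tert-butyl member has a tert-butyl group on C3, and the ethoxycarbonyl member has an ethyl ester group there, joined through its carbonyl carbon. Either way the group sits directly on C3, an atom that gains a bond to nitrogen. None of the group's own bonds form or break as drawn. Each product has a terminal vinyl group, C9 and C7, on C3, which also carries the azide, the changed group and one hydrogen. That makes C3 a stereocentre, and each product is drawn as a single enantiomer.

Either member's barrier starts from the reactant at its lowest located minimum; all barriers here are electronic energies from one level, B3LYP-D3(BJ)/def2-SVP; no lower barrier is named where the two lie within 1.0 kcal/mol; both media use one set of geometries, optimised in the gas phase.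

The tert-butyl member comes to a barrier of 24.3 kcal/mol in the gas phase, the ethoxycarbonyl member to one of 26.7 kcal/mol; between the two lies a gap of 2.4 kcal/mol, the tert-butyl member being the lower.

For the tert-butyl member the barrier in a conductor-like polarizable continuum model of toluene is 23.5 kcal/mol, for the ethoxycarbonyl member it is 26.2 kcal/mol; between the two lies a gap of 2.7 kcal/mol, the tert-butyl member being the lower.

With the change of medium the tert-butyl member's barrier moves by -0.8 kcal/mol and the ethoxycarbonyl member's by -0.5 kcal/mol; the ethoxycarbonyl member's barrier less the tert-butyl member's makes a gap of +2.4 kcal/mol before the change and of +2.7 kcal/mol after, a move of 0.3 kcal/mol.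

For the 106 pairs counted in this class, which 82 reactions make up, by size, the median move is 0.8 kcal/mol for a barrier and 0.7 kcal/mol for a gap, and eight gaps of ten move by 1.0 kcal/mol or less; of the 92 pairs whose gap is called in the gas phase, the order in the conductor-like model of toluene is the same in 91, the reverse in none and too close to call in 1; the count takes in this pair too.

When a further pair of the class is taken up, the gap in the gas phase stands for the gap in the conductor-like model of toluene, give or take 1.0 kcal/mol in eight cases of ten; a barrier by itself moves by 0.8 kcal/mol in the median, more than a gap (0.7 kcal/mol) but less than twice as far; these numbers are on the change of medium alone, not on how true the continuum model is.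

This pair's gap moves by 0.3 kcal/mol, within the allowance of 1.0 kcal/mol; the pair's order holds: the tert-butyl member has the lower barrier in the gas phase and in the conductor-like model of toluene.

How often such an estimate holds was counted on some computed cases of the class; for further cases it may hold less often.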